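The bonds to be made and broken in `COC(OC)[C@@H:8](C)[c:9]1[n:7][o:6][c:4](=O)[o:1]1>>COC(OC)[C@@H:8](C)[N:7]=[C:9]=[O:1].O=[C:4]=[O:6]` are these: C8-N7 forms, C8-C9 breaks, N7-O6 breaks, C4-O1 breaks.

The step drawn here, read from left to right, is a loss of carbon dioxide from a dioxazolone to an isocyanate (the Lossen type).

What is the molecule on the left? The dioxazolone `COC(OC)[C@@H:8](C)[c:9]1[n:7][o:6][c:4](=O)[o:1]1` has a five-membered ring of C9, N7, O6, C4 and O1. In that ring C9 is doubly bonded to N7, and C4 carries a carbonyl oxygen that has no label.

What sits at C8? This carbon stands outside the ring, attached to C9, and it bears a hydrogen, a methyl group and a dimethoxymethyl group. It is a stereocentre.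

What stands on the right? There are two molecules, the isocyanate `COC(OC)[C@@H:8](C)[N:7]=[C:9]=[O:1]` and carbon dioxide `O=[C:4]=[O:6]`.

How does the ring become these two? The two ring cuts give one fragment of N7, C9 and O1, and another of O6 and C4 with its carbonyl oxygen. C9-O1 rises to a double bond in the fragment with N7, and O6-C4 rises to a double bond in the other. C8 passes from C9 to N7, and C9 ends doubly bonded to both N7 and O1.

Each reaction energy is taken between the separate, relaxed molecules of the two sides; the comparison is of electronic energies in the gas phase; one set of geometries, optimised at B3LYP-D3(BJ)/def2-SVP, serves both levels.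

This step's reaction energy is -39.4 kcal/mol at M06-2X/def2-TZVP and -37.6 kcal/mol at ωB97M-V/def2-TZVP, a shift of +1.8 kcal/mol.

In this class, with 256 steps counted, shifts run from +1.4 kcal/mol to +1.9 kcal/mol in eight cases of ten, with a median of +1.6 kcal/mol; this step, one of those counted, lies inside that span.

With a further step of this class in hand, add 1.6 kcal/mol to its reaction energy at M06-2X/def2-TZVP to estimate the one at ωB97M-V/def2-TZVP, allowing 0.3 kcal/mol, as far as that span reaches from the median; what the margin covers is the shift's spread among the counted steps, not the error of either level.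

Applied to this step, the rule turns -39.4 kcal/mol into -37.8 kcal/mol (plus 1.6 kcal/mol); the value computed at ωB97M-V/def2-TZVP is -37.6 kcal/mol; 0.2 kcal/mol apart, inside the margin.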